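`C[C@@H:6]1[CH:9]=[C:5](C(=O)C(F)(F)F)[CH2:1][N:3]=[N:7]1>>C/[CH:6]=[CH:9]\[C:5](C(=O)C(F)(F)F)=[CH2:1].[N:3]#[N:7]`

`COC(=O)O[C:5]1=[CH:9][C@@H:6](C)[N:7]=[N:3][CH2:1]1>>COC(=O)O[C:5](/[CH:9]=[CH:6]\C)=[CH2:1].[N:7]#[N:3]`

The two reactions shown share their class: either one, taken from left to right as drawn, is a retro-Diels-Alder loss of dinitrogen from a 3,6-dihydropyridazine to a diene.

The one change between the two reactions is the group on C5: a trifluoroacetyl group, bound through its carbonyl carbon, in the trifluoroacetyl member, and a methoxycarbonyloxy group, bound through an oxygen, in the methoxycarbonyloxy member. Each left-hand side is one six-membered ring that holds a nitrogen-nitrogen double bond and a carbon-carbon double bond. Each right-hand side is two molecules: an open-chain diene and dinitrogen. In both members C6-N7 breaks and C1-N3 breaks, and the two nitrogens leave the ring as one molecule. C6-C9 rises to a double bond, C5-C1 rises to a double bond, N3-N7 rises to a triple bond, and C9-C5 drops to a single bond. On the left-hand side the group therefore stands on C5, an atom whose own bonds change, with C1 as its direct neighbour and C6 two bonds away through C9. On the right-hand side it stands on the same atom, an inner carbon of the diene, bonded to both C1 and C9.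

Lower means more negative or less positive, and a lower member is named only where the two differ by more than 1.0 kcal/mol; structures are not part of the comparison: reactants and products are those optimised at B3LYP-D3(BJ)/def2-SVP for both levels; for both members the reaction energy is taken between the separate, relaxed molecules of the two sides, right-hand side less left-hand side; what is compared throughout is the electronic reaction energy in the gas phase.

The trifluoroacetyl member has a reaction energy of -34.0 kcal/mol at M06-2X/def2-TZVP, the methoxycarbonyloxy member one of -35.6 kcal/mol, so that the methoxycarbonyloxy member lies 1.6 kcal/mol lower.

For the reaction energy at ωB97M-V/def2-TZVP the calculation returns -33.1 kcal/mol for the trifluoroacetyl member and -34.5 kcal/mol for the methoxycarbonyloxy member: the methoxycarbonyloxy member is lower in reaction energy by 1.4 kcal/mol.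

On paper, the methoxycarbonyloxy member's reaction forwards and the trifluoroacetyl member's backwards add up to an exchange, whose energy is the methoxycarbonyloxy member's reaction energy less the trifluoroacetyl member's.

Between M06-2X/def2-TZVP and ωB97M-V/def2-TZVP the shifts in reaction energy are +0.9 kcal/mol for the trifluoroacetyl member, +1.1 kcal/mol for the methoxycarbonyloxy member: the difference goes from -1.6 kcal/mol to -1.4 kcal/mol, a change of 0.2 kcal/mol.

Within the class (315 counted pairs from 253 reactions), one reaction energy shifts by 1.2 kcal/mol and a pair's difference by 0.3 kcal/mol (median sizes); in eight pairs out of ten the difference changes by 0.6 kcal/mol at most; a lower member can be named at M06-2X/def2-TZVP in 227 pairs: at ωB97M-V/def2-TZVP the same member is lower in 211, the other in none, and the call is too close in 16; this pair was itself counted for the class.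

If a further pair from the class is to be judged, no correction is applied: the difference at M06-2X/def2-TZVP is taken over at ωB97M-V/def2-TZVP, and eight times out of ten that misses by 0.6 kcal/mol or less; of the 227 ranked pairs the ranking survives in 211; one reaction energy alone shifts by 1.2 kcal/mol in the median, at least double the 0.3 kcal/mol of a difference; the 0.6 kcal/mol reflects how the differences scatter, not how accurate either level is.

For this pair the rule is off by 0.2 kcal/mol, a miss within the 0.6 kcal/mol that covers eight pairs in ten; the methoxycarbonyloxy member stays the lower member, at M06-2X/def2-TZVP and at ωB97M-V/def2-TZVP.

How often such an estimate holds was counted on some computed cases of the class; for further cases it may hold less often.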